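How high is the barrier for this step, `C[Si](C)(C)C[C@H:3]1[CH2:5][CH2:7][C:4]1=O>>C[Si](C)(C)C[CH:3]=[CH2:5].O=[C:4]=[CH2:7]`, and what does its transition state look like?

On seeing these structures the forecaster thought that the bond from C3 to the carbonyl carbon C4 would be the weaker and more polarized of the two ring bonds at stake. Look at what is drawn. Four carbons make up the ring: C3, C5, C7 and the carbonyl carbon C4. C3 also bears a methylene group, and that methylene group carries the trimethylsilyl group. Across the step C3-C4 and C7-C5 break. C5-C3 rises to a double bond, and C7-C4 rises to a double bond.

As drawn, from left to right, this step is a [2+2] cycloreversion of a cyclobutanone to a ketene and an alkene.

The forecaster reasoned that the carbonyl oxygen would take up electron density from C3-C4, and that this bond should stretch first and furthest. C7-C5 was thought to be an ordinary single bond that would lag and end up only moderately stretched. The forecaster then turned to the group on C3. Partial positive or radical character should develop at C3 as C3-C4 gave way, and the silicon one position removed should stabilise it. The barrier should therefore come out below that of a simple cyclobutanone. The forecaster reasoned that the breaking of two strong sigma bonds and the energy cost of forming the ketene would push the other way. The forecaster concluded that the transition state would lie late because the step would cost energy and much of the bond breaking would come before the new pi bonds had formed.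

Now to the calculation, one question at a time, and energies come first. Unless something else is named, an energy here is a free energy (harmonic, 1 M) at ωB97M-V/def2-TZVP on geometries from B3LYP-D3(BJ)/def2-SVP in the gas phase, and a barrier is counted from the minimum at the reactant end of the path. The step as a whole carries a reaction energy of 14.7 kcal/mol in free energy (harmonic, 1 M) between the minima at the two ends of the path at ωB97M-V/def2-TZVP//B3LYP-D3(BJ)/def2-SVP in the gas phase. For the climb itself the calculation gives a 53.7 kcal/mol barrier in free energy (harmonic, 1 M) above the minimum at the reactant end of the path at ωB97M-V/def2-TZVP//B3LYP-D3(BJ)/def2-SVP in the gas phase. The blind forecast of 47.0 kcal/mol for the barrier in free energy (harmonic, 1 M) above the minimum at the reactant end of the path at ωB97M-V/def2-TZVP//B3LYP-D3(BJ)/def2-SVP in the gas phase was 6.7 kcal/mol too low.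

Next come the ring bonds themselves, starting from the methylene pair. The path sets out with C7-C5 measuring 1.56 Å at the reactant end of the path, and the optimised saddle point has C7-C5 measuring 2.46 Å at the transition state. The forecast of 1.95 Å for C7-C5 was 0.51 Å too short.

The bond to the carbonyl carbon is the other one to follow. Its computed geometry runs from C3-C4 measuring 1.53 Å at the reactant end of the path to C3-C4 measuring 1.76 Å at the transition state. The forecast of 2.25 Å for C3-C4 was 0.49 Å too long.

The motion across the saddle point is a distortion of the whole ring, and the structure has a single imaginary frequency of 466i cm-1. C3-C4 makes up 73% of the stretching of the two breaking bonds in the imaginary mode.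

That leaves the look of the transition state, and for this we need a measure of how far each bond has come. By bond order is meant the Wiberg bond order in the IAO basis, by charge the IAO charge, at B3LYP-D3(BJ)/def2-SVP. The two breaking bonds appear as C7-C5 with a bond order of 0.34 at the transition state and C3-C4 with a bond order of 0.59. The other pair of ring bonds shows C7-C4 with a bond order of 1.40 and C5-C3 with a bond order of 1.27. Set against their starting values, C7-C5 has made 66% of its change in bond order, and C3-C4 has made 38% of its change in bond order. The two breaking bonds have made 52% of their change in bond order on average, with a synchronicity of 0.73 at the transition state. The blind forecast that the transition state would be late does not hold: the saddle point is central.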